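`CS[c:7]1o[cH:9][cH:1][cH:2]1.C1COC([CH:3]=[O:4])O1`

Start with what sits on the reacting atoms. Both reactions use the same furan, `CS[c:7]1o[cH:9][cH:1][cH:2]1`, with a methylthio group on C7 beside the ring oxygen. C9 is the other ring carbon next to that oxygen, and it carries hydrogen. The partner in each case is an aldehyde, and its carbonyl carbon C3 and oxygen O4 add across the furan, as drawn in `CS[c:7]1o[cH:9][cH:1][cH:2]1.C1COC([CH:3]=[O:4])O1>>CS[C@:7]12O[C@H:9]([CH:1]=[CH:2]1)[C@@H:3](C1OCCO1)[O:4]2` and `CS[c:7]1o[cH:9][cH:1][cH:2]1.FC(F)[CH:3]=[O:4]>>CS[C@@:7]12O[C@@H:9]([CH:1]=[CH:2]1)[C@H:3](C(F)F)[O:4]2`. Two bonds form, C9-C3 and C7-O4. C1-C2 rises to a double bond. C9-C1 drops to a single bond, C2-C7 drops to a single bond and C3-O4 drops to a single bond.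

One thing differs: the group on C3. It is a 1,3-dioxolan-2-yl group in one member and a difluoromethyl group in the other. The change sits directly on an atom that gains a bond.

From the structures one would expect the furan to give electron density to the carbonyl, and the barrier should fall as the carbonyl becomes more electrophilic. The forecaster reasoned that a difluoromethyl group on C3 would pull strongly on the carbonyl and would stay compact near C9. The 1,3-dioxolan-2-yl group should pull less through its two oxygens and should take up more room near C9. The forecaster concluded that the difluoromethyl member would have the lower barrier, and it guessed a size for the gap between the two.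

Here the level is ωB97M-V/def2-TZVP//B3LYP-D3(BJ)/def2-SVP in the gas phase, energies are told in electronic energy and a barrier is measured from the separated molecules, save where something else is named. Each member's transition state is the exo one; the endo paths are not compared here. The blind forecast that the difluoromethyl member would have the lower barrier holds: the barrier in electronic energy above the separated molecules at ωB97M-V/def2-TZVP//B3LYP-D3(BJ)/def2-SVP in the gas phase for the difluoromethyl member, 13.6 kcal/mol, is lower than that for the 1,3-dioxolan-2-yl member, 16.5 kcal/mol. On the size of the gap, the blind forecast of 2.5 kcal/mol for the gap by which the difluoromethyl member would lie below the other, both barriers taken in electronic energy above the separated molecules at ωB97M-V/def2-TZVP//B3LYP-D3(BJ)/def2-SVP in the gas phase, came out 0.4 kcal/mol too small, which counts as a hit. In the calculation, the barrier in electronic energy above the separated molecules at ωB97M-V/def2-TZVP//B3LYP-D3(BJ)/def2-SVP in the gas phase of the 1,3-dioxolan-2-yl member lies 2.9 kcal/mol above that of the difluoromethyl member.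

Now the transition states. Bond orders are Wiberg bond orders in the IAO basis and charges are IAO charges, at B3LYP-D3(BJ)/def2-SVP. The varied group stands on C3. The bond to ask about next is C9-C3, and then C7-O4. C9-C3 is further along than C7-O4 at the transition state of the 1,3-dioxolan-2-yl member, and C9-C3 is further along than C7-O4 at the transition state of the difluoromethyl member. The two members are about the same in the share of its change in bond order that C9-C3 has made, the share of its change in bond order that C7-O4 has made, the charge on C9, the charge on C7, the charge on C3 and the charge on O4, all at the transition state. The transition state is central in both members.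

The step ends at the bridged products, `CS[C@@]12C=C[C@@H](O1)[C@@H](C1OCCO1)O2` and `CS[C@]12C=C[C@H](O1)[C@H](C(F)F)O2`, and the reaction energy in electronic energy between the separate, relaxed molecules of the two sides at ωB97M-V/def2-TZVP//B3LYP-D3(BJ)/def2-SVP in the gas phase for the difluoromethyl member, -6.3 kcal/mol, is lower than that for the 1,3-dioxolan-2-yl member, -3.8 kcal/mol. Read at the level of the geometries, the barrier in electronic energy above the separated molecules at B3LYP-D3(BJ)/def2-SVP in the gas phase for the difluoromethyl member, 10.1 kcal/mol, is lower than that for the 1,3-dioxolan-2-yl member, 13.2 kcal/mol.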